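On the whiteboard we have an amidine whose amino nitrogen carries a carbon bearing a methyl group, a hydroxyl group and a hydrogen, while the imine nitrogen carries a methyl group: `C/[C:3](N[CH:1](C)O)=[N:5]\[CH3:6]>>C[C:3]1([N:5]=[CH2:6])N[C:1]1(C)O.[H][H]`. As drawn, a three-membered ring of two carbons and one nitrogen closes and dihydrogen leaves: C1-C3 and H1-H6 form, C1-H1 and C6-H6 break. For the far side of the step we keep in mind that the product end of the path is one complex in which the product molecules lie side by side.

Atom by atom, the IAO charge, at B3LYP-D3(BJ)/def2-SVP, in e at the reactant end of the path, then at the transition state, then at the product end: H1 0.12, 0.02, 0.02; C1 0.20, 0.30, 0.32; C3 0.26, 0.23, 0.18; N5 -0.37, -0.34, -0.26; C6 -0.27, -0.16, -0.12; H6 0.11, -0.01, -0.03. H6 is one of the hydrogens of the methyl group on the imine nitrogen N5, and among the named atoms H6 has become more negative by 0.12 e on the way to the transition state, more than any other. By the transition state the larger part of the shift in charge on the named atoms has taken place.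

Bond by bond, the Wiberg order (IAO basis, at B3LYP-D3(BJ)/def2-SVP) at the reactant end of the path, the transition state, the product end: H1-H6 0.00, 0.53, 0.98; C1-C3 0.00, 0.37, 0.87; C1-H1 0.92, 0.33, 0.00; C6-H6 0.95, 0.37, 0.00; C3-N5 1.77, 1.44, 1.05; C6-N5 1.04, 1.43, 1.93. C1 is the carbon that holds the hydroxyl group, H1 is its only hydrogen, and C3 is the amidine carbon, which the amino nitrogen links to C1; of the bonds that form or break, C1-H1, which breaks, has come furthest at the transition state, 64% of its change in bond order, and C1-C3, which forms, least, 42%. H6 is no end of C1-H1 or of C1-C3: in the drawing of the reactant it sits on C6, at the other side of N5 from C3, and in the drawing of the products it is bonded to H1. The synchronicity at the transition state is 0.91: it is counted only over the bonds that form or break (H1-H6, C1-C3, C1-H1 and C6-H6), not over those that only change their order, and 1 would mean that all of them have gone through the same share of their change in bond order.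

For the passage of these six reacting atoms through their ring at the transition state, with C1 and C6 each parting from a hydrogen, the calculation gives a 98.9 kcal/mol barrier in electronic energy above the minimum at the reactant end of the path at ωB97M-V/def2-TZVP//B3LYP-D3(BJ)/def2-SVP in the gas phase.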